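`C[C-:7]=[N+:1]=[C:2](C)[CH:3]=[CH2:5]`

Let us take this case from the bonds, as always. One bond has to be made: C5-C7 forms. No bond is broken outright. Look at the labelled reaction, `C[C-:7]=[N+:1]=[C:2](C)[CH:3]=[CH2:5]>>C[C:7]1=[N:1][C:2](C)=[CH:3][CH2:5]1`, and find the atoms with me.

In the reactant `C[C-:7]=[N+:1]=[C:2](C)[CH:3]=[CH2:5]` the carbon C7 carries a methyl group and a formal negative charge, and N1 beside it carries a formal positive charge. N1 is drawn with a double bond to C7 and a double bond to C2. C2 bears a methyl group and is joined to C3, and C3 is joined by a double bond to the methylene end C5. So you have a chain of five atoms, C7, N1, C2, C3, C5, and the two ends are the atoms that must meet.

What happens to the bonds in between? Read it off the product `C[C:7]1=[N:1][C:2](C)=[CH:3][CH2:5]1`. C5-C3 drops to a single bond. C2-C3 rises to a double bond. C2-N1 drops to a single bond. The formal charges are gone, and a ring of five atoms has closed; the reacting atoms in the transition state form that same ring of five.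

Now the open questions. How high is the climb? Where on the path does the transition state lie? How far has the new bond come there? And does the path run through in one go?

You need two conventions to read what comes. On the energies, the level is B3LYP-D3(BJ)/def2-SVP in the gas phase and the energies are given in electronic energy, unless something else is named; a barrier is counted from the minimum at the reactant end of the path. On the bonds, bond orders are Wiberg bond orders in the IAO basis.

Start at the reactant end and keep your eye on the distance between the two chain ends. The calculation gives that at 1% of the stretch of the path in which the bonds change the electronic energy at B3LYP-D3(BJ)/def2-SVP in the gas phase is 7.0 kcal/mol above the minimum at the reactant end of the path, with C5-C7 at 2.84 Å (bond order 0.14).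

Where is the top? Keep watching the same pair of atoms. According to the calculation, at 34% of that stretch the energy is 11.7 kcal/mol, with C5-C7 at 2.44 Å (bond order 0.32). That point is the saddle itself: the transition state lies at 34% of the stretch of the path in which the bonds change. How is that position to be judged? By the calculation, judged by how far the bond changes have come, the transition state is early.

So how high is it? The calculation gives a barrier of 11.7 kcal/mol in electronic energy above the minimum at the reactant end of the path at B3LYP-D3(BJ)/def2-SVP in the gas phase. With the second functional on the same geometries it gives a barrier of 9.0 kcal/mol in electronic energy above the minimum at the reactant end of the path at ωB97M-V/def2-TZVP//B3LYP-D3(BJ)/def2-SVP in the gas phase.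

When does the new bond reach its midpoint? The calculation finds that C5-C7 is half changed at 53% of the stretch of the path in which the bonds change. And is there any stop on the way? The calculation finds that the path has a single stage.

Now go to the product end and look once again at the ring-closing bond and at the energy. The calculation gives that at 98% of the stretch of the path in which the bonds change the electronic energy at B3LYP-D3(BJ)/def2-SVP in the gas phase is -31.0 kcal/mol above the minimum at the reactant end of the path, with C5-C7 at 1.67 Å (bond order 0.95).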